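In `CCC/[CH:6]=[S+:7]/[O-:3]` a propyl group and one hydrogen sit on C6. C6 is doubly bonded to the positively charged sulfur S7, and S7 holds the negatively charged oxygen O3, which bears no further group. C6 and O3 are the two ends of this three-atom unit. In `[CH:9]#[C:8]C(F)(F)F` the triple bond joins C8, which bears the trifluoromethyl group, to C9, which bears a hydrogen. When both ends bond to the alkyne, a ring of five atoms closes with S7 between C6 and O3. C6-S7 drops to a single bond, and the triple bond of the alkyne ends as the double bond of the ring. Two bonds form on either path, and the fork lies in which alkyne carbon goes to which end. On the path named substituted carbon at oxygen, C6-C9 and O3-C8 form and give `CCC[C@H:6]1[CH:9]=[C:8](C(F)(F)F)[O:3][S:7]1`. On the path named substituted carbon at carbon, C6-C8 and O3-C9 form and give `CCC[C@@H:6]1[S:7][O:3][CH:9]=[C:8]1C(F)(F)F`. The trifluoromethyl group thus ends on the ring carbon bonded to O3 on one path and on the ring carbon bonded to C6 on the other.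

The forecaster reasoned that the three-atom unit would be the donor partner. The forecaster thought that its filled frontier orbital would have the large lobe on C6 rather than on O3. The forecaster argued that the trifluoromethyl group would pull density toward C8 and would leave the large lobe of the empty orbital on C9. A match of the large lobes at C6 and C9 should give the best stabilisation in the forming transition state. The forecaster reasoned that a bond between C6 and C8 would bring the propyl chain right against the trifluoromethyl group. The other path would set that group beside the small oxygen end, and the propyl chain would face only the hydrogen on C9. The forecaster judged that these two lines of thought would reinforce each other. The forecaster expected that the substituted carbon at oxygen path would have the lower barrier, and it expected that the gap would be clear.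

For all energies that come next, the level is ωB97M-V/def2-TZVP//B3LYP-D3(BJ)/def2-SVP in the gas phase and the energies are given in electronic energy, unless something else is named; a barrier is counted from the separated molecules. On the order of the two barriers, the blind forecast that the substituted carbon at oxygen path would have the lower barrier does not hold: the barrier in electronic energy above the separated molecules at ωB97M-V/def2-TZVP//B3LYP-D3(BJ)/def2-SVP in the gas phase on the substituted carbon at oxygen path, 18.8 kcal/mol, is higher than that on the substituted carbon at carbon path, 16.1 kcal/mol. The blind forecast of 2.5 kcal/mol for the gap by which the substituted carbon at oxygen path would lie below the other, both barriers taken in electronic energy above the separated molecules at ωB97M-V/def2-TZVP//B3LYP-D3(BJ)/def2-SVP in the gas phase, came out 5.2 kcal/mol too large.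

In the calculation, the substituted carbon at carbon path is favoured over the substituted carbon at oxygen path, of the paths computed. Put as a gap, the barrier in electronic energy above the separated molecules at ωB97M-V/def2-TZVP//B3LYP-D3(BJ)/def2-SVP in the gas phase of the substituted carbon at carbon path lies 2.7 kcal/mol below that of the substituted carbon at oxygen path.

What do the two saddle points look like? In both transition states the reacting atoms form a ring of five atoms: C6, S7, O3 and the two alkyne carbons. For the progress of the bonds, by bond order is meant the Wiberg bond order in the IAO basis, by charge the IAO charge, at B3LYP-D3(BJ)/def2-SVP. Each path forms one bond at C6 and one at O3, and these are the two to follow. C6-C9 stands at 33% of its change in bond order at the transition state of the substituted carbon at oxygen path, and O3-C8 stands at 26% of its change in bond order. C6-C8 stands at 28% of its change in bond order at the transition state of the substituted carbon at carbon path, and O3-C9 stands at 30% of its change in bond order. At the transition state of the substituted carbon at carbon path, O3-C9 and C6-C8 are about equally far along. As for the place of the saddle points on the way to the products, the transition state is early in both paths.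

At the ends of the three-atom unit, the two paths are about the same in the charge on C6 and the charge on O3, all at the transition state. The next atoms to look at are the two alkyne carbons. C9 is the carbon bonding to C6 on the substituted carbon at oxygen path, and C8 is the carbon bonding to C6 on the other. The substituted carbon at oxygen path has C9 with a charge of -0.21 e at the transition state of the substituted carbon at oxygen path and C8 with a charge of -0.02 e. The substituted carbon at carbon path has C8 with a charge of -0.17 e at the transition state of the substituted carbon at carbon path and C9 with a charge of -0.06 e.

The two products are isomers built on the same ring of five atoms. For the overall step, the reaction energy in electronic energy between the separate, relaxed molecules of the two sides at ωB97M-V/def2-TZVP//B3LYP-D3(BJ)/def2-SVP in the gas phase on the substituted carbon at oxygen path, -56.9 kcal/mol, is higher than that on the substituted carbon at carbon path, -60.3 kcal/mol. The level used for the geometries gives its own pair of barriers: the barrier in electronic energy above the separated molecules at B3LYP-D3(BJ)/def2-SVP in the gas phase on the substituted carbon at oxygen path, 9.1 kcal/mol, is higher than that on the substituted carbon at carbon path, 5.4 kcal/mol.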